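`C[S@@:8](=[O:1])[CH2:2][CH2:9]C=O>>C[S:8][OH:1].O=C[CH:9]=[CH2:2]`

`COc1cccc([CH2:9][CH2:2][S@@:8](C)=[O:1])c1>>COc1cccc([CH:9]=[CH2:2])c1.C[S:8][OH:1]`

The two reactions drawn here belong to one class: read from left to right, each is a sulfoxide syn elimination.

One group separates the two structures: the substituent on C9 is a formyl group in the formyl member and a 3-methoxyphenyl ring in the 3-methoxyphenyl member. Each starting molecule is a methyl sulfoxide. S8 carries a methyl group, the oxygen O1 and the methylene carbon C2, and C2 is joined to C9, which bears H9. In the formyl member, C9 is attached to the aldehyde carbon; in the 3-methoxyphenyl member, C9 is attached to the ring, with the methoxy group meta to that point of attachment.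

In both reactions one bond forms and two break: H9-O1 forms, H9-C9 breaks and C2-S8 breaks. C9-C2 rises to a double bond, and S8-O1 drops to a single bond. The changed group stands directly on C9, an atom that loses its bond to H9 and becomes one end of the new double bond. S8 departs with its methyl group and O1, which now carries the former H9, giving methanesulfenic acid in both cases. The alkene product is acrolein from the formyl member and a styrene from the 3-methoxyphenyl member, with the methoxy group still in its place on the ring.

Each structure is the one optimised in the gas phase, and the solvent model is laid on it by a single point; either member's barrier starts from the reactant at its lowest located minimum; all barriers here are electronic energies from one level, B3LYP-D3(BJ)/def2-SVP; which barrier is the lower is said only for gaps over 1.0 kcal/mol. The formyl member comes to a barrier of 13.7 kcal/mol in the gas phase, the 3-methoxyphenyl member to one of 25.0 kcal/mol; the gap is 11.3 kcal/mol, and the lower barrier is the formyl member's. The barriers in a conductor-like polarizable continuum model of acetonitrile are 15.5 kcal/mol for the formyl member and 26.2 kcal/mol for the 3-methoxyphenyl member; the gap is 10.7 kcal/mol, and the lower barrier is the formyl member's. From the gas phase to the conductor-like model of acetonitrile the formyl member's barrier moves by +1.8 kcal/mol and the 3-methoxyphenyl member's by +1.2 kcal/mol; with its sign, as the 3-methoxyphenyl member's barrier less the formyl member's, the gap reads +11.3 kcal/mol and then +10.7 kcal/mol: a move of 0.6 kcal/mol. For the 74 pairs counted in this class, which 69 reactions make up, the median size of a barrier's move is 1.8 kcal/mol, that of a gap's move 0.5 kcal/mol; 1.5 kcal/mol or less holds for eight of ten gaps; 59 of the pairs have a gap that is called in the gas phase: in the conductor-like model of acetonitrile the order is kept in 53 of these, turned round in 2 and too close to call in 4; this pair is among those counted. With a further pair of the class in view, the gap in the gas phase stands for the gap in the conductor-like model of acetonitrile, give or take 1.5 kcal/mol in eight cases of ten; a single barrier is another matter: its median move, 1.8 kcal/mol, is at least twice the gap's, 0.5 kcal/mol; these numbers leave aside how near the continuum model comes to the truth. This pair's own move of the gap, 0.6 kcal/mol, lies within the 1.5 kcal/mol of eight in ten; the order of the two holds, with the formyl member the lower in the gas phase as in the conductor-like model of acetonitrile.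

How often such an estimate holds was counted on some computed cases of the class; for further cases it may hold less often.

A basis as small as def2-SVP describes oxidised sulfur poorly. With the geometries unchanged, a better level, ωB97M-V/def2-TZVP, gives gas-phase barriers of 22.2 kcal/mol for the formyl member and 35.7 kcal/mol for the 3-methoxyphenyl member.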